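The question: in `CO[CH:9]=[C:3]=O.FC(F)(F)c1cccc([CH:2]=[O:4])c1>>CO[C@H:9]1[C:3](=O)[O:4][C@@H:2]1c1cccc(C(F)(F)F)c1`, which bonds change, and how high is the barrier of the step?

Two bonds have to be made: C9-C2 and C3-O4. In the same step C9-C3 drops to a single bond, and C2-O4 drops to a single bond.

The ketene `CO[CH:9]=[C:3]=O` supplies C9 and C3. C9 carries a hydrogen and the methoxy group and is doubly bonded to C3. C3 is also doubly bonded to its oxygen, so it has two double bonds and no hydrogen. The aldehyde `[O:4]=[CH:2]c1cccc(C(F)(F)F)c1` supplies C2 and O4. C2 carries a hydrogen and an aryl ring, and O4 is doubly bonded to C2 and has no other bond. That aryl ring bears a trifluoromethyl group meta to C2. Neither molecule bears a formal charge, and nothing is lost: every atom of both ends up in the product `CO[C@H]1C(=O)O[C@@H]1c1cccc(C(F)(F)F)c1`, which bears no formal charge either.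

Now trace the atoms. C9 is joined to C2 and C3 is joined to O4, while C9 and C3 were already bonded, as were C2 and O4, so the chain closes on itself: C9, C3, O4 and C2 make a four-membered ring, a lactone. In the product C3 holds its double bond to the oxygen outside the ring and has single bonds to C9 and O4. O4 has two single bonds, to C3 and to C2. C9 has four different neighbours: a hydrogen, the methoxy oxygen, C3 and C2. C2 has four different neighbours too: a hydrogen, O4, C9 and the aryl ring. Both are stereocentres, and the product is drawn as one stereoisomer.

The structures give the bonds; the height of the barrier needs the calculation.

Energies are electronic, at B3LYP-D3(BJ)/def2-SVP; the barrier is counted from the complex of the two partners; each number in a solvent rests on single points at the gas-phase geometries and is set against the gas phase; 0.5 kcal/mol or less counts as about the same.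

The calculation gives this step a barrier of 11.6 kcal/mol in the gas phase.

C2 carries the aryl ring on both sides of the reaction.

With the conductor-like model, acetonitrile lowers the barrier by 1.1 kcal/mol; toluene lowers it by 0.5 kcal/mol: the second counts as about the same as in the gas phase.

C9 carries the methoxy group on both sides of the reaction.

With SMD, acetonitrile lowers the barrier by 1.4 kcal/mol; toluene lowers it by 0.7 kcal/mol.

For each solvent the two continuum models, the conductor-like one and SMD, give barriers within 0.5 kcal/mol of each other.

The trifluoromethyl group stands on the same ring carbon in reactant and product.

By charge is meant the IAO charge.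

The labelled atoms are, as drawn, C9, the ketene carbon with the methoxy group, C3, the central ketene carbon, C2, the aldehyde carbon, and O4, the aldehyde oxygen; C9-C2 and C3-O4 form at them, C9-C3 drops to a single bond and C2-O4 drops to a single bond.

Signs aside, the labelled atoms bear about as much charge at the transition state as at the reactant end of the path.

In every 100 steps computed alike whose labelled atoms bear about as much charge, signs aside, at the transition state, acetonitrile in the conductor-like model lowers the barrier in 46, raises it in 18 and leaves it about the same in 36: this step belongs to the 46 with the lower barrier; in SMD acetonitrile lowers this step's barrier.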